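`[CH:6]#[N+:5][O-:3].O=C1C=C(Cl)C(=O)[CH:2]=[CH:8]1`

Two new bonds have to be made, C6-C2 and O3-C8, and nothing has to come off either partner: `[CH:6]#[N+:5][O-:3].O=C1C=C(Cl)C(=O)[CH:2]=[CH:8]1>>O=C1C=C(Cl)C(=O)[C@H:2]2[CH:6]=[N:5][O:3][C@@H:8]12`. On the left, C6 carries a triple bond to N5, and O3 sits on N5 with the negative charge. C2 and C8 are the ring double bond that carries no chlorine. Then C2-C8 drops to a single bond, and C6-N5 ends up drawn as a double bond. The new bonds close a five-membered ring of C2, C6, N5, O3 and C8 onto the six-membered ring. The chlorine-bearing double bond and both carbonyl groups stay as drawn.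

The step drawn here, read from left to right, is a 1,3-dipolar cycloaddition of a nitrile oxide to an alkene.

Two questions are open for a chemist weighing this step. How high is the barrier, and how far does that number differ from one level of theory to another? The saddle point and the minima on both sides were optimised at B3LYP-D3(BJ)/def2-SVP, and every other level here is a single point on those geometries.

Unless something else is named, an energy here is an electronic energy at B3LYP-D3(BJ)/def2-SVP in the gas phase and a barrier is counted from the separated molecules. The step faces a barrier that comes to 6.8 kcal/mol in electronic energy above the separated molecules at B3LYP-D3(BJ)/def2-SVP in the gas phase. It carries a -33.1 kcal/mol reaction energy in electronic energy between the separate, relaxed molecules of the two sides at B3LYP-D3(BJ)/def2-SVP in the gas phase.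

Take the dispersion term away and the same structures give a barrier that comes to 13.3 kcal/mol in electronic energy above the separated molecules at B3LYP/def2-SVP//B3LYP-D3(BJ)/def2-SVP in the gas phase. At B3LYP-D3(BJ)/def2-SVP, in electronic energy, the D3(BJ) dispersion term lowers the barrier, counted from the separated molecules, by 6.5 kcal/mol. Beside that barrier stands a -27.7 kcal/mol reaction energy in electronic energy between the separate, relaxed molecules of the two sides at B3LYP/def2-SVP//B3LYP-D3(BJ)/def2-SVP in the gas phase.

Next, the basis set changes and the functional stays. The same structures now give a barrier that comes to 9.2 kcal/mol in electronic energy above the separated molecules at B3LYP-D3(BJ)/def2-TZVP//B3LYP-D3(BJ)/def2-SVP in the gas phase. Going from B3LYP-D3(BJ)/def2-SVP to B3LYP-D3(BJ)/def2-TZVP//B3LYP-D3(BJ)/def2-SVP, in electronic energy in the gas phase, raises the barrier, counted from the separated molecules, by 2.4 kcal/mol. With it comes a -29.9 kcal/mol reaction energy in electronic energy between the separate, relaxed molecules of the two sides at B3LYP-D3(BJ)/def2-TZVP//B3LYP-D3(BJ)/def2-SVP in the gas phase.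

Then the functional changes and the basis set stays as it was at the start. This single point gives a barrier that comes to 10.3 kcal/mol in electronic energy above the separated molecules at ωB97X-D/def2-SVP//B3LYP-D3(BJ)/def2-SVP in the gas phase. Going from B3LYP-D3(BJ)/def2-SVP to ωB97X-D/def2-SVP//B3LYP-D3(BJ)/def2-SVP, in electronic energy in the gas phase, raises the barrier, counted from the separated molecules, by 3.5 kcal/mol. The step now carries a -39.6 kcal/mol reaction energy in electronic energy between the separate, relaxed molecules of the two sides at ωB97X-D/def2-SVP//B3LYP-D3(BJ)/def2-SVP in the gas phase.

The last two levels differ from the starting one in functional and basis set alike. One of them gives a barrier that comes to 11.6 kcal/mol in electronic energy above the separated molecules at M06-2X/6-311+G(d,p)//B3LYP-D3(BJ)/def2-SVP in the gas phase. Going from B3LYP-D3(BJ)/def2-SVP to M06-2X/6-311+G(d,p)//B3LYP-D3(BJ)/def2-SVP, in electronic energy in the gas phase, raises the barrier, counted from the separated molecules, by 4.8 kcal/mol. With it comes a -39.4 kcal/mol reaction energy in electronic energy between the separate, relaxed molecules of the two sides at M06-2X/6-311+G(d,p)//B3LYP-D3(BJ)/def2-SVP in the gas phase.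

The other gives a barrier that comes to 11.1 kcal/mol in electronic energy above the separated molecules at ωB97M-V/def2-TZVP//B3LYP-D3(BJ)/def2-SVP in the gas phase. Going from B3LYP-D3(BJ)/def2-SVP to ωB97M-V/def2-TZVP//B3LYP-D3(BJ)/def2-SVP, in electronic energy in the gas phase, raises the barrier, counted from the separated molecules, by 4.3 kcal/mol. Its partner for the whole step is a -40.4 kcal/mol reaction energy in electronic energy between the separate, relaxed molecules of the two sides at ωB97M-V/def2-TZVP//B3LYP-D3(BJ)/def2-SVP in the gas phase.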